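`CC(C)(C)[N+:7](=[CH2:8])[O-:1].N#C/[CH:6]=[CH:3]/C#N`

Five atoms make up the ring in which the bonds change, and they come from two molecules: O1, N7 and C8 of the nitrone `CC(C)(C)[N+:7](=[CH2:8])[O-:1]`, and C6 and C3 of the alkene `N#C/[CH:6]=[CH:3]/C#N`. In the nitrone, N7 bears a tert-butyl group and a formal positive charge, O1 bears a formal negative charge, and C8 is a methylene end, double-bonded to N7. In the alkene, C6 and C3 are joined by the double bond. Each of them carries one hydrogen and one cyano group, and the two cyano groups stand trans across that double bond.

Reading the drawings, two bonds form: C8-C6 and O1-C3. C8-N7 drops to a single bond, and C6-C3 drops to a single bond. In the ring of the product, O1 is bonded to N7 and C3, N7 to C8, C8 to C6, and C6 to C3. C6 and C3 each keep a cyano group, N7 keeps the tert-butyl group, and the formal charges are gone.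

The two paths computed are one and the same reaction. Both paths make the same two bonds, with C8 joining C6 and O1 joining C3 each time. Their drawn products are mirror images, with opposite handedness at C6 and at C3, and the reaction gives both enantiomers. Any gap between the paths' numbers comes only from the shapes of the structures computed, not from the hand drawn. Path 2 runs as `CC(C)(C)[N+:7](=[CH2:8])[O-:1].N#C/[CH:6]=[CH:3]/C#N>>CC(C)(C)[N:7]1[CH2:8][C@@H:6](C#N)[C@H:3](C#N)[O:1]1`, and path 1 runs as `CC(C)(C)[N+:7](=[CH2:8])[O-:1].N#C/[CH:6]=[CH:3]/C#N>>CC(C)(C)[N:7]1[CH2:8][C@H:6](C#N)[C@@H:3](C#N)[O:1]1`.

A chemist with both drawings in hand has three things to ask. How long are the two new bonds at each transition state? How high is each barrier above the two separated molecules? And where do the two transition states differ?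

Take the geometry to begin with. By bond order is meant the Wiberg bond order in the IAO basis, by charge the IAO charge, at B3LYP-D3(BJ)/def2-SVP. On both paths the five reacting atoms form a ring at the transition state. The calculation finds lengths of 2.08 Å for C8-C6 and 2.01 Å for O1-C3 at the transition state of path 2. Beside that stand lengths of 2.03 Å for C8-C6 and 2.01 Å for O1-C3 at the transition state of path 1.

Now to the barriers. What follows is electronic energy at ωB97M-V/def2-TZVP on geometries from B3LYP-D3(BJ)/def2-SVP in the gas phase, with each barrier counted from the separated molecules, wherever nothing else is named. Set side by side, going from path 1 to path 2 raises the barrier in electronic energy above the separated molecules at ωB97M-V/def2-TZVP//B3LYP-D3(BJ)/def2-SVP in the gas phase by 1.2 kcal/mol, from 4.3 kcal/mol to 5.5 kcal/mol. Path 1 has a lower barrier than path 2, for the structures computed, but that favours neither enantiomer.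

Where do the two transition states part? Start with the new carbon-carbon bond: C8-C6 at the transition state of path 1, 2.03 Å, is shorter than that bond at the transition state of path 2, 2.08 Å. How far along its path does each saddle point stand? The transition state is central in both paths. What about the new carbon-oxygen bond and the charges on the ring atoms? The two paths are about the same in the O1-C3 distance, the charge on C8, the charge on O1, the charge on C6 and the charge on C3, all at the transition state.

And the products? The two drawings hold the same atoms and the same ring bonds, with the handedness at C6 and C3 opposed. For the whole step, the reaction energy in electronic energy between the separate, relaxed molecules of the two sides at ωB97M-V/def2-TZVP//B3LYP-D3(BJ)/def2-SVP in the gas phase on path 1, -32.0 kcal/mol, and that on path 2, -32.0 kcal/mol, are about the same.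

For the method that produced the geometries, the barrier in electronic energy above the separated molecules at B3LYP-D3(BJ)/def2-SVP in the gas phase on path 1, 0.1 kcal/mol, and that on path 2, 0.8 kcal/mol, are about the same.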